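Given the reaction `Cl[C:5]#[N+:3][O-:7].O=C(C1CC1)[CH:4]=[CH2:8]>>O=C(C1CC1)[C@H:4]1[O:7][N:3]=[C:5](Cl)[CH2:8]1`, which bonds change between which atoms, and what barrier does the step have?

In the molecule `[O-:7][N+:3]#[C:5]Cl`, C5 bears a chlorine atom and is triply bonded to N3, and N3 bears O7; as drawn, N3 carries a positive formal charge and O7 a negative one. In its partner `[CH2:8]=[CH:4]C(=O)C1CC1`, a carbon-carbon double bond joins C4 and C8. C8 is a methylene end with two hydrogens, and C4 bears one hydrogen and a ketone carbonyl group, whose carbon also carries a cyclopropane ring of three carbons.

As drawn, from left to right, this step is a 1,3-dipolar cycloaddition of a nitrile oxide to an alkene.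

The chlorine stays on C5, and the ketone with its cyclopropane ring stays on C4. Two bonds form, C5-C8 and O7-C4, so C5 joins the methylene end of the alkene and O7 joins the alkene carbon that bears the ketone. C5-N3 drops to a double bond, and C8-C4 drops to a single bond. In the calculation, C5, N3, O7, C4 and C8 form a ring of five atoms at the saddle point, and the ketone carbonyl group there is s-cis to the reacting C8-C4 double bond. The product `O=C(C1CC1)[C@@H:4]1[CH2:8][C:5](Cl)=[N:3][O:7]1` holds a new five-membered ring with no formal charges, closed by the two new bonds; C4 is now a stereocentre as drawn, bearing O7, C8, the ketone and one hydrogen.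

Counted from the complex of the two partners: electronic energies, gas phase, geometries from B3LYP-D3(BJ)/def2-SVP throughout. The two molecules first bind to a complex that lies 7.0 kcal/mol below them at B3LYP-D3(BJ)/def2-SVP; from the separated molecules the saddle point stands at 0.3 kcal/mol: the barriers here count from the complex, where the climb starts. Keep basis-set superposition in mind: with a double-zeta basis, partners that sit close use each other's basis functions, so the complex and the saddle point both come out a few kcal/mol too low relative to the separated molecules. Between B3LYP-D3(BJ)/def2-SVP and ωB97M-V/def2-TZVP this step's barrier moves by +3.1 kcal/mol: from 7.3 kcal/mol to 10.4 kcal/mol. In its class, 1,474 steps computed alike, the same change comes to +2.7 kcal/mol in the median and to between +1.7 kcal/mol and +3.5 kcal/mol in eight of ten: this step lies inside that span. What to allow for on a next step of this class computed alike: 1.0 kcal/mol around the barrier at B3LYP-D3(BJ)/def2-SVP with the class's median added, as in eight of ten or more of these steps. On this step itself 7.3 kcal/mol with the median added gives 10.0 kcal/mol, 0.4 kcal/mol from the 10.4 kcal/mol at ωB97M-V/def2-TZVP: within that allowance; taken as it is, the barrier at B3LYP-D3(BJ)/def2-SVP misses that at ωB97M-V/def2-TZVP by 3.1 kcal/mol; this step is one of the 1,474 steps counted.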